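`C[C:7]#[N+:4][S-:1].C/[N:3]=[CH:5]/CC(F)(F)F>>C[C:7]1=[N:4][S:1][C@@H:5](CC(F)(F)F)[N:3]1C`

`[CH:7]#[N+:4][S-:1].C/[N:3]=[CH:5]/CC(F)(F)F>>C[N:3]1[CH:7]=[N:4][S:1][C@H:5]1CC(F)(F)F`

One class holds both reactions shown: taken from left to right as drawn, either one is a 1,3-dipolar cycloaddition of a nitrile sulfide to an imine.

The single change between the two structures is the group on C7: a methyl group in the methyl member, a hydrogen atom in the hydrogen member. On the left-hand side of each reaction stand two separate molecules. One is the nitrile sulfide, a chain of C7, N4 and S1 with a formal positive charge on N4 and a formal negative charge on S1. The other is the imine, whose reacting atoms are N3 and C5. On the right-hand side stands one molecule, a five-membered ring of C7, N4, S1, C5 and N3, with no formal charges. The right-hand side has two bonds that the left-hand side has not: C7-N3 and S1-C5 are new bonds. No bond between two atoms is gone outright. C7-N4, drawn triple on the left, is drawn double on the right, and N3-C5 drops to a single bond. On each side the changed group stands directly on C7, an atom whose bonds change.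

Both reaction energies are defined alike: the difference between the separate, relaxed molecules of the two sides, with the left-hand side subtracted; the four numbers rest on the structures optimised in the gas phase; neither the kind of energy nor the level changes: each number is an electronic reaction energy at B3LYP-D3(BJ)/def2-SVP; lower means further towards the negative; at 1.0 kcal/mol or less apart, two reaction energies are too close to call. In the gas phase the methyl member shows a reaction energy of -41.2 kcal/mol, the hydrogen member one of -44.8 kcal/mol: a difference of 3.6 kcal/mol, and the hydrogen member lies lower. For the reaction energy in a conductor-like polarizable continuum model of toluene the calculation returns -39.2 kcal/mol for the methyl member and -43.7 kcal/mol for the hydrogen member, so that the hydrogen member lies 4.5 kcal/mol lower. Subtracting the methyl member's reaction energy from the hydrogen member's gives the energy of a formal exchange: the hydrogen member's reaction forwards, the methyl member's backwards. Putting the conductor-like model of toluene in place of the gas phase shifts the methyl member's reaction energy by +2.0 kcal/mol and the hydrogen member's by +1.1 kcal/mol: the difference goes from -3.6 kcal/mol to -4.5 kcal/mol, a change of 0.9 kcal/mol. Within the class (67 counted pairs from 56 reactions), one reaction energy shifts by 1.3 kcal/mol and a pair's difference by 0.9 kcal/mol (median sizes); in eight pairs out of ten the difference changes by 1.2 kcal/mol at most; a lower member can be named in the gas phase in 51 pairs: in the conductor-like model of toluene the same member is lower in 50, the other in none, and the call is too close in 1; that count includes this pair. For one more pair from the class, take the difference as it stands in the gas phase and use that value in the conductor-like model of toluene: eight pairs out of ten stay within 1.2 kcal/mol; the ranking is kept in 50 of 51 ranked pairs; single reaction energies are shifted more, but less than twice as much: 1.3 kcal/mol against 0.9 kcal/mol in the median; the accuracy of the continuum model is not what these counts test. The rule, applied to this pair, misses by 0.9 kcal/mol, within the 1.2 kcal/mol allowed; the ranking is the same both times: the hydrogen member lies lower in the gas phase and in the conductor-like model of toluene.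

How often such an estimate holds was counted on some computed cases of the class; for further cases it may hold less often.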